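How high is the barrier for `CO[C@@H:1](C)[CH2:3][O:9][C:5](C)=[O:8]>>CO[C:1](C)=[CH2:3].C[C:5](=[O:9])[OH:8]`, and what does its transition state look like?

The forecaster pictured at once a closed ring of the reacting atoms at the transition state. As drawn, from left to right, this step is an ester pyrolysis (syn elimination of an acid from a carboxylic or carbonic ester).

Let us read the drawing slowly, atom by atom, before anything else. C1 carries the methoxy group, a methyl group and H1, and it is joined to the methylene carbon C3. C3 holds the ester oxygen O9, O9 is bonded to C5, and the carbonyl oxygen on C5 is O8. On the way to the products the H1-O8 bond forms, H1-C1 and C3-O9 break, C1-C3 and O9-C5 rise to double bonds, and C5-O8 drops to a single bond.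

Now follow the reasoning of somebody who has only these structures. The forecaster mistook C1 for the carbon where positive charge develops, which in an ester pyrolysis is the one losing the ester oxygen, here C3, and so reasoned that the methoxy and methyl groups on C1 would stabilise that charge. It concluded that the barrier should lie below that of a plain alkyl acetate. The forecaster expected C3-O9 to be stretched well past its normal length, since the departing fragment could stabilise negative charge. H1-C1 should be stretched moderately. The forecaster argued that the cleavage of the carbon-oxygen bond would have gone further than the transfer of the hydrogen. It concluded that the transition state would be central.

Now we can open the optimised structures and take these questions one at a time. Begin with H1-C1. The path starts from an H1-C1 distance of 1.11 Å at the reactant end of the path and arrives at an H1-C1 distance of 1.30 Å at the transition state. The forecast of 1.32 Å for H1-C1 turned out 0.02 Å too long, which counts as a hit.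

Turn next to the carbon-oxygen bond. Here the structures go from a C3-O9 distance of 1.43 Å at the reactant end of the path to a C3-O9 distance of 2.02 Å at the transition state. The forecast of 2.05 Å for C3-O9 turned out 0.03 Å too long, which counts as a hit.

On the other side of the hydrogen, the path runs from an H1-O8 distance of 1.33 Å to an H1-O8 distance of 0.98 Å at the product end of the path. The geometry of the saddle point also has an angle H1-C1-C3-O9 of -14° at the transition state.

Lengths alone leave open how far each bond has come, and a second measure helps with that. For this question, the charges are IAO charges and the bond orders are of Wiberg's kind, in the IAO basis, at B3LYP-D3(BJ)/def2-SVP. The three bonds drawn as forming or breaking show H1-C1 with a bond order of 0.47 at the transition state, C3-O9 with a bond order of 0.36 and H1-O8 with a bond order of 0.34. The bond order of C3-O9 at the transition state, 0.36, is smaller than that of H1-C1, 0.47. Along the ring the calculation also has C1-C3 with a bond order of 1.32 at the transition state, O9-C5 with a bond order of 1.47 and C5-O8 with a bond order of 1.40.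

Put those orders on a common scale, from one end of the path to the other. H1-O8 has made 44% of its change in bond order, and H1-C1 has made 50% of its change in bond order. C3-O9 has made 61% of its change in bond order. On average the three forming and breaking bonds stand at 52% of their change in bond order, and the calculation has a synchronicity of 0.91 at the transition state. The blind forecast that the transition state would be central holds: the saddle point is central. Along the path the bonds change in one stage.

You can follow the travelling hydrogen in the charges as well, from H1 with a charge of 0.11 e at the reactant end of the path to H1 with a charge of 0.26 e at the transition state. Its new partner goes from O8 with a charge of -0.46 e at the reactant end of the path to O8 with a charge of -0.49 e at the transition state.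

That leaves the energy, the part of your question we have saved for the end. For these numbers, here the level is ωB97M-V/def2-TZVP//B3LYP-D3(BJ)/def2-SVP in the gas phase, energies are told in electronic energy and a barrier is measured from the reactant at its lowest located minimum, save where something else is named. The balance of the whole step is a reaction energy of 9.3 kcal/mol at ωB97M-V/def2-TZVP//B3LYP-D3(BJ)/def2-SVP in the gas phase, in electronic energy, between the separate, relaxed molecules of the two sides.

The climb to the saddle point comes out as a 56.0 kcal/mol barrier at ωB97M-V/def2-TZVP//B3LYP-D3(BJ)/def2-SVP in the gas phase, in electronic energy, above the reactant at its lowest located minimum. The blind forecast of 38.0 kcal/mol for the barrier in electronic energy above the reactant at its lowest located minimum at ωB97M-V/def2-TZVP//B3LYP-D3(BJ)/def2-SVP in the gas phase turned out 18.0 kcal/mol too low.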